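Look first at what sits on the reacting atoms in `C=[CH:8][N:4](ON)[CH2:5][NH:2]C`. N4 carries three things: the vinyl carbon C8, an aminooxy group through its oxygen, and the methylene carbon C5. C5 in turn is bonded to N2, a secondary amine nitrogen that also bears a methyl group and one hydrogen. Now look at the products, `C=[CH:8][NH:2]C` and `NO[N:4]=[CH2:5]`. The vinyl group has moved over to N2, and the methylene carbon has stayed with N4 and the aminooxy group.

Which bonds have to change for that? N2-C8 forms. C8-N4 breaks. N2-C5 breaks. C5-N4, drawn single in the reactant, rises to a double bond. The four reacting atoms N2, C5, N4 and C8 make up a ring of four atoms at the transition state.

What would you say from the drawing alone? A forecaster who saw only the structures tried it. The forecaster judged N2 to be the more nucleophilic of the two nitrogens, so it expected the lone pair of N2 to reach for C8 at the outset. The forecaster reasoned that N2-C5 would weaken only once N2 was partly bonded to C8 and had taken on positive charge. From this it expected a bond-forming phase and then a fragmentation phase, a path in two stages. The forecaster thought that a four-membered array would give poor overlap and that charge separation would find no support in the gas phase, so it expected a costly step. It expected the saddle point to lie midway, since the forecaster pictured both forming and breaking as partly done there.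

Now walk along the computed path with me. Two conventions before any number. On energies, barriers are counted from the minimum at the reactant end of the path; unless something else is named they are given in electronic energy, in the gas phase, at B3LYP-D3(BJ)/def2-SVP. On bonding, by bond order is meant the Wiberg bond order in the IAO basis, by charge the IAO charge.

Where do the atoms stand at the reactant end of the stretch? Keep your eye on the gap between N2 and C8 and on the two bonds that will go: at 2% of the stretch of the path in which the bonds change the electronic energy at B3LYP-D3(BJ)/def2-SVP in the gas phase is 23.2 kcal/mol above the minimum at the reactant end of the path, with N2-C8 at 2.30 Å (bond order 0.05), C8-N4 at 1.48 Å (1.01), N2-C5 at 1.43 Å (1.03).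

How high is the top? The path passes over a 67.3 kcal/mol barrier in electronic energy above the minimum at the reactant end of the path at B3LYP-D3(BJ)/def2-SVP in the gas phase. A second functional on the same geometries gives a 65.0 kcal/mol barrier in electronic energy above the minimum at the reactant end of the path at ωB97M-V/def2-TZVP//B3LYP-D3(BJ)/def2-SVP in the gas phase. On the height, then, the blind forecast of 42.0 kcal/mol for the barrier in electronic energy above the minimum at the reactant end of the path at B3LYP-D3(BJ)/def2-SVP in the gas phase came out 25.3 kcal/mol too low.

And where along the stretch does that top sit? The transition state comes at 44% of the stretch of the path in which the bonds change. The blind forecast that the transition state would be central holds: judged by how far the bond changes have come, the transition state is central.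

Next, the sequence of the three bonds. Take the two bonds at C8 as a pair: along the path N2-C8 and C8-N4 change together. For the bond from N2 to the methylene carbon, the blind forecast that N2-C8 would change before N2-C5 along the path holds: along the path N2-C8 changes before N2-C5. What about the number of phases? Regarding the shape of the path, the forecast that the path would run in two stages does not hold: along the path the bonds change in one stage.

Finally go to the product end and check the same three distances once again, now with the two fragments in view: at 99% of the stretch of the path in which the bonds change the electronic energy at B3LYP-D3(BJ)/def2-SVP in the gas phase is 24.1 kcal/mol above the minimum at the reactant end of the path, with N2-C8 at 1.39 Å (bond order 1.12), C8-N4 at 2.62 Å (0.00), N2-C5 at 2.21 Å (0.12).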